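I begin with the ring in which the bonds change, and I want the step in front of me: `N#C[C:9]#[N+:7][N-:6]c1ccccc1.COC[C:1]#[N:5]>>COC[c:1]1[n:6](-c2ccccc2)[n:7][c:9](C#N)[n:5]1`. At the saddle point the reacting atoms form a ring of five: C9, N7, N6, C1 and N5.

As drawn, from left to right, this step is a 1,3-dipolar cycloaddition of a nitrile imine to a cyano group.

I read the two partners. In `N#C[C:9]#[N+:7][N-:6]c1ccccc1` the chain runs C9, N7, N6. N7 carries the plus charge and N6 the minus charge. N6 bears the phenyl ring, and C9 bears a cyano group. In `COC[C:1]#[N:5]` C1 is triply bonded to N5, and C1 bears the methoxymethyl group. Two bonds form: C9-N5 and N6-C1. That closes the ring of the product, `COC[c:1]1[n:5][c:9](C#N)[n:7][n:6]1-c1ccccc1`. The cyano group on C9 stays in place.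

I fix my ground now. The saddle point and the minima on both sides were optimised at B3LYP-D3(BJ)/def2-SVP. Every other level is a single point on those geometries. So what is open? How high is the barrier at each level? How large is the reaction energy at each? And how far does each barrier lie from that of the geometry's own level?

Energies are given in electronic energy at B3LYP-D3(BJ)/def2-SVP in the gas phase and a barrier is counted from the separated molecules, unless something else is named.

I start with the level of the geometry. The calculation gives a barrier that comes to 2.8 kcal/mol above the separated molecules, in electronic energy at B3LYP-D3(BJ)/def2-SVP in the gas phase. I move to the first single point, M06-2X/6-311+G(d,p). Here the step has a barrier that comes to 6.9 kcal/mol above the separated molecules, in electronic energy at M06-2X/6-311+G(d,p)//B3LYP-D3(BJ)/def2-SVP in the gas phase. I take the second single point, PBE0-D3(BJ)/def2-SVP. It yields a barrier that comes to 2.5 kcal/mol above the separated molecules, in electronic energy at PBE0-D3(BJ)/def2-SVP//B3LYP-D3(BJ)/def2-SVP in the gas phase.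

Now the two ends of the step. I write down a -80.6 kcal/mol reaction energy between the separate, relaxed molecules of the two sides, in electronic energy at B3LYP-D3(BJ)/def2-SVP in the gas phase. Beside it I place a -83.7 kcal/mol reaction energy between the separate, relaxed molecules of the two sides, in electronic energy at M06-2X/6-311+G(d,p)//B3LYP-D3(BJ)/def2-SVP in the gas phase. The third entry is a -91.2 kcal/mol reaction energy between the separate, relaxed molecules of the two sides, in electronic energy at PBE0-D3(BJ)/def2-SVP//B3LYP-D3(BJ)/def2-SVP in the gas phase.

I return to the barriers and take the shifts in the same order.

Set against B3LYP-D3(BJ)/def2-SVP, M06-2X/6-311+G(d,p)//B3LYP-D3(BJ)/def2-SVP raises the barrier, counted from the separated molecules, by 4.1 kcal/mol; both barriers are in electronic energy in the gas phase.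

I finish with the remaining level.

Set against B3LYP-D3(BJ)/def2-SVP, PBE0-D3(BJ)/def2-SVP//B3LYP-D3(BJ)/def2-SVP moves the barrier, counted from the separated molecules, by 0.3 kcal/mol: the two values count as about the same; both barriers are in electronic energy in the gas phase.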